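Bonds to track in `c1cncc(-[n:1]2[n:8][cH:9][n:5][n:2]2)c1>>c1cncc([N-:1][N+:8]#[CH:9])c1.[N:5]#[N:2]`: C9-N5 and N1-N2 break, and no bond forms between atoms that start apart. The step drawn here, read from left to right, is a loss of dinitrogen from a 2-substituted tetrazole to a nitrile imine.

The reactant is a five-membered ring of four nitrogens and one carbon, walked as N1, N8, C9, N5, N2 and back to N1. N1 carries the substituent, a pyridine ring joined through a carbon with one carbon between it and the pyridine nitrogen. C9 bears one hydrogen. The two cuts free N2 and N5 as dinitrogen, with a triple bond between them and no substituent on either atom. Note to self: the other product is an open chain running N1, N8, C9. N1 is drawn with a formal negative charge and N8 with a formal positive charge. The C9-N8 link is drawn as a triple bond, and C9 ends the chain with its hydrogen. The two formal charges cancel across the chain.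

One level serves throughout, B3LYP-D3(BJ)/def2-SVP, and the energies are electronic; a solvent model enters by single points alone, on the geometries optimised in the gas phase; barriers are heights above the reactant at its lowest located minimum. In the gas phase this step's barrier is 39.2 kcal/mol; in a conductor-like polarizable continuum model of toluene it is 40.1 kcal/mol, a shift of +0.9 kcal/mol with the change of medium. Looking at all 274 counted steps of this class, the barrier shifts by a median of +1.7 kcal/mol, in eight of ten steps by +0.6 kcal/mol to +2.0 kcal/mol; this step, itself counted, lies within that span. Turning to a further step of this class, its barrier in the gas phase plus 1.7 kcal/mol stands for the one in the conductor-like model of toluene; the margin on that is 1.1 kcal/mol, the span's greatest distance from the median; the margin speaks of the shift alone and leaves open whether the continuum model is right; with 1.1 kcal/mol of margin on 1.7 kcal/mol, eight cases of ten share the sign of the shift, while its size runs from +0.6 kcal/mol to +2.0 kcal/mol. Worked through for this step, 39.2 kcal/mol plus 1.7 kcal/mol equals 40.9 kcal/mol; the calculation in the conductor-like model of toluene gives 40.1 kcal/mol; the gap, 0.8 kcal/mol, lies inside the margin; with nothing added the gap would be 0.9 kcal/mol.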